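I take the step as drawn: `[O-:6]/[CH:2]=[CH:1]\[NH+:4]=[CH2:10].[CH4:9]>>[OH:6]/[CH:2]=[CH:1]\[NH:4][CH2:10][CH3:9]`. The forecaster thought that all the difficulty would lie in the methane. Partner A is `[CH2:10]=[NH+:4]/[CH:1]=[CH:2]\[O-:6]`, which bears C1, C2, N4, O6 and C10, and partner B is `[CH4:9]`, which bears H9 and C9.

I fix the atoms before going on. C10 is the methylene carbon, double-bonded to N4. N4 is bonded to C1, C1 is double-bonded to C2, and C2 carries O6. O6 bears the negative charge and N4 the positive one. H9 goes from C9 to O6, and C9 goes to C10. Two bonds form: C10-C9 and O6-H9. One breaks: C9-H9. C10-N4 drops to a single bond.

Now the forecaster's line of thought. The forecaster reasoned that the carbon-hydrogen bond of methane was strong, nonpolar and not acidic. It reasoned that methane had no lone pair or pi system to begin bonding to C10 before the hydrogen loosened. The forecaster expected a cyclic transition state that stretched C9-H9 considerably while C10-C9 was still long. The forecaster pictured H9 roughly midway between C9 and O6, somewhat closer to the oxygen. It reasoned that O6-H9 would form readily once the hydrogen departed. The forecaster judged that C10 and O6 would help, but that they could not remove the cost of breaking that methane bond. The forecaster concluded that this cost would fix the barrier. It reasoned that the energy released would pull the transition state toward the reactants. It also reasoned that the need to break methane would push the transition state toward the product. The forecaster concluded that the two effects would cancel and that the transition state would be central.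

I turn to the calculation. The path has a single stage. The saddle point has a single imaginary frequency of 1572i cm-1. I look at what moves in that mode. O6-H9 makes up 52% of the stretching of the three forming and breaking bonds in the imaginary mode. C9-H9 makes up 47% of the stretching of the three forming and breaking bonds in the imaginary mode. C10-C9 makes up 1% of the stretching of the three forming and breaking bonds in the imaginary mode.

Now I need energies. Unless something else is named, an energy here is an electronic energy at ωB97M-V/def2-TZVP on geometries from B3LYP-D3(BJ)/def2-SVP in the gas phase, and a barrier is counted from the separated molecules. How high does the calculation put the climb? The barrier in electronic energy above the separated molecules in the gas phase, always with the saddle point and the minima on both sides as optimised at B3LYP-D3(BJ)/def2-SVP, comes to 43.5 kcal/mol at B3LYP-D3(BJ)/def2-SVP, 42.7 kcal/mol at M06-2X/def2-TZVP and 42.6 kcal/mol at ωB97M-V/def2-TZVP. The blind forecast of 42.0 kcal/mol for the barrier in electronic energy above the separated molecules at ωB97M-V/def2-TZVP//B3LYP-D3(BJ)/def2-SVP in the gas phase lies 0.6 kcal/mol under the calculated value and counts as a hit.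

I split that climb next. The electronic distortion energy of partner A at B3LYP-D3(BJ)/def2-SVP in the gas phase, 24.8 kcal/mol, is smaller than that of partner B, 27.6 kcal/mol. The calculation then pairs the two distorted shapes, with an electronic interaction energy of -8.8 kcal/mol between the two distorted partners at the transition state at B3LYP-D3(BJ)/def2-SVP in the gas phase.

On to the geometry, one bond at a time. I begin with the bond that breaks. The methane end of the path has a C9-H9 distance of 1.10 Å at the reactant end of the path. The optimised saddle point has a C9-H9 distance of 1.35 Å at the transition state. The forecast of 1.38 Å for C9-H9 is 0.03 Å longer than the calculated value and counts as a hit.

Now the bond that receives H9. The far end of the path has an O6-H9 distance of 0.98 Å at the product end of the path. The saddle point has an O6-H9 distance of 1.29 Å at the transition state. The forecast of 1.22 Å for O6-H9 is 0.07 Å shorter than the calculated value and counts as a hit.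

That leaves the new carbon-carbon bond. The saddle point has a C10-C9 distance of 2.25 Å, and the far end of the path has a C10-C9 distance of 1.52 Å at the product end of the path.

Lengths alone leave me short of the shape of the saddle point, so I go to bond orders. Bond orders are Wiberg bond orders in the IAO basis and charges are IAO charges, at B3LYP-D3(BJ)/def2-SVP. The three reacting bonds come out with a bond order of 0.32 for C10-C9 at the transition state, a bond order of 0.38 for O6-H9 and a bond order of 0.46 for C9-H9. The atoms of the chain carry a bond order of 1.47 for C10-N4, a bond order of 1.34 for C2-O6 and a bond order of 1.58 for C2-C1.

Now the progress of each reacting bond. C10-C9 has covered 31% of the way to its product bond order. O6-H9 has covered 48% of the way to its product bond order. C9-H9 has covered 52% of the way to its product bond order. I compare them in pairs. At the transition state, C9-H9 is further along than C10-C9, and at the transition state, C9-H9 and O6-H9 are about equally far along. The calculation assigns the saddle point a synchronicity of 0.85 at the transition state. On average the three forming and breaking bonds stand at 43% of their change in bond order at the transition state. The blind forecast that the transition state would be central holds: the saddle point is central.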